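What could the forecaster see, and what stayed hidden? It had the structures, the bonds that change, the level and the medium, and it had no number of the calculation. The reaction as drawn is `C[C:9]#[N+:3][CH2-:6].CCC(=O)/[CH:4]=[CH:1]/C>>CCC(=O)[C@@H:4]1[C:9](C)=[N:3][CH2:6][C@H:1]1C`. As drawn, from left to right, this step is a 1,3-dipolar cycloaddition of a nitrile ylide to an alkene. Partner A is `[CH2-:6][N+:3]#[C:9]C`, which bears N3, C6 and C9, and partner B is `C/[CH:1]=[CH:4]/C(=O)CC`, which bears C1 and C4.

The structures settle a few things at once. C6 is a methylene end with a formal negative charge, N3 carries the formal positive charge, and C9 bears a methyl group. C4 stands next to the carbonyl group, and C1 bears a methyl group. Two bonds form, C9-C4 and C6-C1, and C4-C1 drops to a single bond while C9-N3 drops from a triple to a double bond. The product is drawn with a five-membered ring that holds one nitrogen. The structures leave open how high the barrier is, how long the two forming bonds are at the saddle point and how far the reaction has come there.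

The forecaster reasoned that partner A would be strongly nucleophilic and that partner B would be a decent acceptor. It reasoned that C6 would be the electron-rich end and that C1 would be the electron-poor site. The forecaster thought this contact would drive the reaction. It expected C6-C1 to be the shorter of the two forming distances at the transition state and C9-C4 to trail it. Both distances should stay well beyond those of the finished bonds. The forecaster judged that the electronic barrier would be small. It expected the cost in free energy to come mainly from joining two molecules into one. A small barrier and an exergonic ring closure should then mean an early transition state.

Before any height can be compared, its terms have to be known: unless the sentence names something else, read every energy as free energy (low modes after Grimme, 1 M) at ωB97M-V/def2-TZVP on geometries from B3LYP-D3(BJ)/def2-SVP in the gas phase and every barrier as measured from the separated molecules. How much does the height depend on the method? One set of structures, the saddle point and the minima on both sides as optimised at B3LYP-D3(BJ)/def2-SVP, gives a barrier in free energy (low modes after Grimme, 1 M) above the separated molecules in the gas phase of 10.8 kcal/mol at B3LYP-D3(BJ)/def2-SVP, 9.9 kcal/mol at PBE0-D3(BJ)/def2-SVP, 11.2 kcal/mol at PBE0-D3(BJ)/def2-TZVP, 13.8 kcal/mol at ωB97X-D/6-311+G(d,p) and 14.0 kcal/mol at ωB97M-V/def2-TZVP. The blind forecast of 13.0 kcal/mol for the barrier in free energy (low modes after Grimme, 1 M) above the separated molecules at ωB97M-V/def2-TZVP//B3LYP-D3(BJ)/def2-SVP in the gas phase was 1.0 kcal/mol too low, which counts as a hit. What separates the two ends of the step? The calculation arrives at a reaction energy that comes to -56.9 kcal/mol between the separate, relaxed molecules of the two sides, in free energy (low modes after Grimme, 1 M) at ωB97M-V/def2-TZVP//B3LYP-D3(BJ)/def2-SVP in the gas phase. What does reaching the saddle point cost each partner? The electronic distortion energy of partner A at B3LYP-D3(BJ)/def2-SVP in the gas phase, 11.8 kcal/mol, is larger than that of partner B, 4.5 kcal/mol. Against that cost stands an electronic interaction energy of -18.0 kcal/mol between the two distorted partners at the transition state at B3LYP-D3(BJ)/def2-SVP in the gas phase. Which pair of frontier orbitals lies closer? The gap from the HOMO of partner A to the LUMO of partner B at B3LYP-D3(BJ)/def2-SVP, 3.9 eV, is smaller than the gap from the HOMO of partner B to the LUMO of partner A at B3LYP-D3(BJ)/def2-SVP, 6.6 eV.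

Then the geometry, which has to be asked bond by bond. The optimised saddle point has C9-C4 measuring 2.52 Å at the transition state. The forecast of 2.80 Å for C9-C4 was 0.28 Å too long. The second forming bond comes out with C6-C1 measuring 2.50 Å. The forecast of 2.25 Å for C6-C1 was 0.25 Å too short. Set side by side, C9-C4 at the transition state, 2.52 Å, and C6-C1, 2.50 Å, are about the same. A length needs its end point beside it, and the finished ring has C9-C4 measuring 1.53 Å at the product end of the path and C6-C1 measuring 1.55 Å.

Lengths leave open how much bonding has happened, and that asks for another measure: the bond orders are of Wiberg's kind, in the IAO basis and the charges are IAO charges, at B3LYP-D3(BJ)/def2-SVP. Which way has charge moved by then? Partner A has given up 0.20 e of charge at the transition state, and partner B has taken up 0.20 e of charge at the transition state. The old framework of the two partners shows a bond order of 1.62 for C4-C1 at the transition state and a bond order of 1.38 for C6-N3. The forming bonds carry a bond order of 0.14 for C9-C4 and a bond order of 0.25 for C6-C1. How far along the way is that? C9-C4 has covered 14% of the way to its product bond order, and C6-C1 has covered 25% of the way to its product bond order. On average the two forming bonds stand at 20% of their change in bond order. That leaves the look of the saddle point: the blind forecast that the transition state would be early holds: the transition state is early.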